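Which bonds change in the step `C[C:1]1=[C:4](C)[C@@H:5](Br)[C:2]1=O>>C[C:1](/[C:4](C)=[CH:5]\Br)=[C:2]=O`, and how high is its barrier? C2 is the carbonyl carbon: it bears the oxygen and stands between C1 and C5. C5, next to it, bears a bromine atom and a hydrogen atom and is a stereocentre as drawn. C1 and C4 are joined by a double bond, and each of them bears a methyl group. The reactant is a four-membered ring of carbon atoms with a ketone group and one ring double bond. The step drawn here, read from left to right, is an electrocyclic ring opening of a cyclobutenone to a vinylketene. The one bond that breaks is C2-C5, the ring bond between the carbonyl carbon and the carbon that bears the bromine. No bond forms between atoms that were unbonded: the four ring carbons stay in one chain, in the order C2, C1, C4, C5. C1-C4 drops to a single bond. C2-C1 rises to a double bond, and C4-C5 rises to a double bond. The methyl groups stay on C1 and C4, the bromine and the hydrogen stay on C5, and the oxygen stays on C2. New in the product `C[C:1](=[C:2]=O)/[C:4](C)=[CH:5]\Br` are the ketene unit, in which C2 stands doubly bonded to both C1 and the oxygen, and the alkene unit at C4-C5, drawn with the bromine on C5 on the same side as C1. The stereocentre is gone: C5 is now an alkene carbon. Both barriers are electronic energies in the gas phase, counted from the reactant at its lowest located minimum, on geometries from B3LYP-D3(BJ)/def2-SVP. -0.9 kcal/mol: by so much this step's barrier moves from B3LYP/def2-SVP, 36.0 kcal/mol, to B3LYP-D3(BJ)/def2-SVP, 35.1 kcal/mol. Among the 578 steps of its class computed alike the median move is -0.5 kcal/mol; between -1.3 kcal/mol and +0.1 kcal/mol lie eight of ten: this step lies inside that span. Between B3LYP/def2-SVP and B3LYP-D3(BJ)/def2-SVP the class's median move is small, -0.5 kcal/mol: on a next step of this class computed alike it is the allowance that counts: 0.8 kcal/mol around the barrier at B3LYP/def2-SVP with the median added, as in eight of ten or more of these steps. For this step too the sum came within the allowance: 35.5 kcal/mol, 0.4 kcal/mol from its barrier at B3LYP-D3(BJ)/def2-SVP.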